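Which bonds have to be made and which broken in `[CH:3]#[N+:4][CH2-:2].CC(=O)c1ccc([C:9]#[C:1]C)cc1>>CC(=O)c1ccc([C:9]2=[C:1](C)[CH2:2][N:4]=[CH:3]2)cc1`? Two bonds form, C3-C9 and C2-C1, and they join the two molecules at both ends.

The step drawn here, read from left to right, is a 1,3-dipolar cycloaddition of a nitrile ylide to an alkyne.

What does the ylide bring? In `[CH:3]#[N+:4][CH2-:2]` three atoms stand in a row: C3 bears one hydrogen and a triple bond to N4, N4 carries the positive formal charge, and C2, a methylene end, carries the negative one.

What does the alkyne bring? In `C[C:1]#[C:9]c1ccc(C(C)=O)cc1` a triple bond joins C9 to C1. C9 bears a benzene ring with an acetyl group in the para position, and C1 bears a methyl group.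

Which end meets which? C3 of the ylide bonds to C9, the carbon with the ring substituent, and C2 bonds to C1, the carbon with the methyl group.

What happens to the bond between the alkyne carbons? As drawn, no atom loses a neighbour in this step: the C9-C1 triple bond drops to a double bond.

What is new in the product? `CC(=O)c1ccc([C:9]2=[C:1](C)[CH2:2][N:4]=[CH:3]2)cc1` holds a new five-membered ring, closed through N4. In it C2 is a methylene group between C1 and N4, and C3, with its hydrogen, is double-bonded to N4. The formal charges on N4 and C2 are gone.

The geometries come from B3LYP-D3(BJ)/def2-SVP; the barriers, electronic energies in the gas phase, count from the complex of the two partners.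

The barrier of this step: 15.4 kcal/mol at B3LYP-D3(BJ)/def2-SVP; 16.6 kcal/mol at ωB97M-V/def2-TZVP; the move, +1.2 kcal/mol.

Computed alike, 61 steps of its class show a median move of +1.2 kcal/mol; the middle eight tenths reach from +0.5 kcal/mol to +1.9 kcal/mol: this step lies inside that span.

The barrier at ωB97M-V/def2-TZVP of a next step computed alike is estimated by its barrier at B3LYP-D3(BJ)/def2-SVP with the class's median added, give or take 0.7 kcal/mol: eight of ten or more of the counted steps lay inside.

The bare distance between this step's two barriers is 1.2 kcal/mol; the sum comes to 16.6 kcal/mol with the median, 0.0 kcal/mol away: within the allowance.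

This step is itself among the 61 steps counted.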